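What sits on the reacting atoms, and what has to be known about them? The drawing gives the start: `C1COC([C:8]#[CH:5])O1.C[S:1][OH:9]>>C[S@@:1](/[CH:5]=[CH:8]/C1OCCO1)=[O:9]`. In `C1COC([C:8]#[CH:5])O1`, C5 carries one hydrogen, and C8 carries the five-membered ring through the ring carbon that stands between the two ring oxygens. In `C[S:1][OH:9]`, S1 carries a methyl group and O9, and O9 carries H9. Which bonds must change? C5-S1 forms, C8-H9 forms and O9-H9 breaks.

The step drawn here, read from left to right, is a syn addition of a sulfenic acid to an alkyne over five centres, giving the vinyl sulfoxide.

The saddle point and the minima on both sides were optimised at B3LYP-D3(BJ)/def2-SVP, and every other level named below is a single point on those structures. Three things are open. How high is the barrier? How far does that number differ from level to level? How far apart do the two minima lie?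

The level is B3LYP-D3(BJ)/def2-SVP in the gas phase, the energies are given in electronic energy and a barrier is counted from the complex of the two partners, unless something else is named.

A careful reader starts with the geometry's own level, where the calculation has a barrier of 19.6 kcal/mol at B3LYP-D3(BJ)/def2-SVP in the gas phase, in electronic energy, above the complex of the two partners. What stands there when only the basis set is exchanged? That single point brings a barrier of 18.9 kcal/mol at B3LYP-D3(BJ)/6-31G(d)//B3LYP-D3(BJ)/def2-SVP in the gas phase, in electronic energy, above the complex of the two partners. The next level to ask carries its name in its own number, which is a barrier of 22.3 kcal/mol at M06-2X/6-31G(d)//B3LYP-D3(BJ)/def2-SVP in the gas phase, in electronic energy, above the complex of the two partners. Another single point yields a barrier of 12.9 kcal/mol at PBE0-D3(BJ)/def2-TZVP//B3LYP-D3(BJ)/def2-SVP in the gas phase, in electronic energy, above the complex of the two partners. One name remains, with two basis sets, and both need asking. The first of them comes to a barrier of 23.4 kcal/mol at ωB97X-D/6-311+G(d,p)//B3LYP-D3(BJ)/def2-SVP in the gas phase, in electronic energy, above the complex of the two partners. The second comes to a barrier of 19.8 kcal/mol at ωB97X-D/def2-TZVP//B3LYP-D3(BJ)/def2-SVP in the gas phase, in electronic energy, above the complex of the two partners.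

The two ends of the path are a separate question, taken in the same order. The geometry's own level has a -15.6 kcal/mol reaction energy at B3LYP-D3(BJ)/def2-SVP in the gas phase, in electronic energy, between the minima at the two ends of the path. Its companion with the other basis set has a -21.9 kcal/mol reaction energy at B3LYP-D3(BJ)/6-31G(d)//B3LYP-D3(BJ)/def2-SVP in the gas phase, in electronic energy, between the minima at the two ends of the path. Next comes a -18.0 kcal/mol reaction energy at M06-2X/6-31G(d)//B3LYP-D3(BJ)/def2-SVP in the gas phase, in electronic energy, between the minima at the two ends of the path, and after it a -32.2 kcal/mol reaction energy at PBE0-D3(BJ)/def2-TZVP//B3LYP-D3(BJ)/def2-SVP in the gas phase, in electronic energy, between the minima at the two ends of the path. The remaining pair consists of a -18.0 kcal/mol reaction energy at ωB97X-D/6-311+G(d,p)//B3LYP-D3(BJ)/def2-SVP in the gas phase, in electronic energy, between the minima at the two ends of the path and a -27.9 kcal/mol reaction energy at ωB97X-D/def2-TZVP//B3LYP-D3(BJ)/def2-SVP in the gas phase, in electronic energy, between the minima at the two ends of the path.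

How large is each departure of the barrier from the geometry's own level? Going from B3LYP-D3(BJ)/def2-SVP to B3LYP-D3(BJ)/6-31G(d)//B3LYP-D3(BJ)/def2-SVP, in electronic energy in the gas phase, moves the barrier, counted from the complex of the two partners, by 0.7 kcal/mol: the two values count as about the same. Next, going from B3LYP-D3(BJ)/def2-SVP to M06-2X/6-31G(d)//B3LYP-D3(BJ)/def2-SVP, in electronic energy in the gas phase, raises the barrier, counted from the complex of the two partners, by 2.7 kcal/mol. For the third comparison, going from B3LYP-D3(BJ)/def2-SVP to PBE0-D3(BJ)/def2-TZVP//B3LYP-D3(BJ)/def2-SVP, in electronic energy in the gas phase, lowers the barrier, counted from the complex of the two partners, by 6.7 kcal/mol. The fourth comparison stands on its own: going from B3LYP-D3(BJ)/def2-SVP to ωB97X-D/6-311+G(d,p)//B3LYP-D3(BJ)/def2-SVP, in electronic energy in the gas phase, raises the barrier, counted from the complex of the two partners, by 3.8 kcal/mol. And for the fifth, going from B3LYP-D3(BJ)/def2-SVP to ωB97X-D/def2-TZVP//B3LYP-D3(BJ)/def2-SVP, in electronic energy in the gas phase, moves the barrier, counted from the complex of the two partners, by 0.2 kcal/mol: the two values count as about the same.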